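A: Start with the structures as drawn. The hydroxy member is `C/[C:3](O)=[C:8](/O)[N:2]=[O:4]`, the methyl member `C/[C:8]([N:2]=[O:4])=[C:3](/C)O`. In each, C3 carries a methyl and a hydroxy group and is doubly bonded to C8. C8 holds the nitroso group, N2 doubly bonded to O4.

B: And the step?

A: C3-O4 forms, which gives a ring of four atoms in the product, `C[C:3]1(O)[O:4][N:2]=[C:8]1O` and `C[C:8]1=[N:2][O:4][C:3]1(C)O`. As drawn, C8-C3 and N2-O4 each drop to a single bond and C8-N2 rises to a double bond.

B: Where does the varied group sit?

A: On C8, next to C3, the carbon that receives the new bond, and attached to N2. C8 takes no new bond itself.

B: What would one expect from that alone?

A: The forecaster reasoned that a hydroxy group on C8 would push lone-pair density through the double bond onto C3. It thought that a richer C3 should reach O4 with less effort, and that a methyl group would donate much more weakly. The forecaster argued that the hydroxy group would also conjugate with the growing carbon-nitrogen double bond and should help the transition state. It thought some extra stabilisation of the hydroxy reactant would reduce the advantage but should leave part of it. The forecaster expected the hydroxy member to have the lower barrier by a moderate margin.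

B: State the convention before any energy.

A: Here it is: barriers are counted from the minimum at the reactant end of the path; unless something else is named they are given in electronic energy, in the gas phase, at ωB97M-V/def2-TZVP//B3LYP-D3(BJ)/def2-SVP. On the order of the two, the blind forecast that the hydroxy member would have the lower barrier does not hold: the barrier in electronic energy above the minimum at the reactant end of the path at ωB97M-V/def2-TZVP//B3LYP-D3(BJ)/def2-SVP in the gas phase for the hydroxy member, 25.6 kcal/mol, is higher than that for the methyl member, 22.8 kcal/mol.

B: And the size of the gap?

A: The blind forecast of 3.0 kcal/mol for the gap by which the hydroxy member would lie below the other, both barriers taken in electronic energy above the minimum at the reactant end of the path at ωB97M-V/def2-TZVP//B3LYP-D3(BJ)/def2-SVP in the gas phase, came out 5.8 kcal/mol too large. Said from one member to the other, the barrier in electronic energy above the minimum at the reactant end of the path at ωB97M-V/def2-TZVP//B3LYP-D3(BJ)/def2-SVP in the gas phase of the hydroxy member lies 2.8 kcal/mol above that of the methyl member.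

B: Where does each step end?

A: At the product minima, the reaction energy in electronic energy between the minima at the two ends of the path at ωB97M-V/def2-TZVP//B3LYP-D3(BJ)/def2-SVP in the gas phase for the methyl member, -8.5 kcal/mol, is higher than that for the hydroxy member, -10.0 kcal/mol.

B: Then the saddle points. What do charges mean here?

A: For definitions, bond orders are Wiberg bond orders in the IAO basis and charges are IAO charges, at B3LYP-D3(BJ)/def2-SVP. As for position on the path, the transition state is early in both members.

B: The new bond and its oxygen end?

A: The optimised structures answer that: the two members are about the same in the C3-O4 distance and the charge on O4, all at the transition state.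

B: Which leaves the carbon end.

A: In the calculation, the charge on C3 at the transition state of the hydroxy member, 0.29 e, is more negative than that at the transition state of the methyl member, 0.33 e.

B: Does the charge on C3 go along with the barrier in this pair?

A: In this pair the lower barrier in electronic energy above the minimum at the reactant end of the path at ωB97M-V/def2-TZVP//B3LYP-D3(BJ)/def2-SVP in the gas phase goes with the more positive charge on C3 at the transition state.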